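In `C[CH2:5][C:8](C)([NH2:2])[NH:4]C(=O)O>>C/[C:8]([NH2:2])=[N:4]/C(=O)O.C[CH3:5]`, the bond to be made is C5-H4, and the bonds to be broken are N4-H4 and C8-C5. A class means here the same pattern of bonds that form, break or change their order, between the same elements; its members are steps of two public data sets, computed anew. The reactant, `C[CH2:5][C:8](C)([NH2:2])[NH:4]C(=O)O`, is a carbamic acid: N4 bears the carboxyl group, the hydrogen H4 and the carbon C8. C8 carries no hydrogen. Its four substituents are N4, the amino nitrogen N2, a methyl group and an ethyl group, which is attached through its methylene carbon C5. The two nitrogens therefore stand on the same carbon, and that carbon is also the point of attachment of the ethyl group. One molecule gives two, and no other species takes part. H4 is bonded to N4 in the reactant and to C5 in the product `C[CH3:5]`, which is ethane: C5 bears the former H4 in the place of C8. C8-N4 rises to a double bond. The other product, `C/[C:8]([NH2:2])=[N:4]/C(=O)O`, is an amidine, and the double bond between C8 and N4 is what is new in it: C8 now bears three substituents, N4, N2 and the methyl group, and N4 bears the carboxyl group and no hydrogen. The bond between C8 and N2 is drawn as a single bond on both sides of the arrow. The methyl group on C8 and the carboxyl group on N4 stand on the same atoms in the reactant and in the amidine. At the saddle point, four of the five named atoms form a ring, and a bond that changes only in its computed order, C8-N2, lies outside it. Counted from the minimum at the reactant end of the path: electronic energies, gas phase, geometries from B3LYP-D3(BJ)/def2-SVP throughout. Between B3LYP/def2-SVP and B3LYP-D3(BJ)/def2-SVP this step's barrier moves by -0.2 kcal/mol: from 75.4 kcal/mol to 75.2 kcal/mol. For that change the class's median is 0.0 kcal/mol over 175 steps computed alike; eight of ten lie between -0.5 kcal/mol and +0.6 kcal/mol; this step lies inside that span. The class's median move, 0.0 kcal/mol, is small: what counts on a next step of this class computed alike is the allowance: the barrier at B3LYP/def2-SVP with the median added came within 0.6 kcal/mol of the barrier at B3LYP-D3(BJ)/def2-SVP in eight of ten or more of these steps. For this step the sum is 75.4 kcal/mol and the barrier at B3LYP-D3(BJ)/def2-SVP 75.2 kcal/mol: 0.2 kcal/mol apart, within the allowance; taken as it is, the barrier at B3LYP/def2-SVP misses that at B3LYP-D3(BJ)/def2-SVP by 0.2 kcal/mol; this step is itself among the 175 steps counted. On the same geometries the more reliable ωB97M-V/def2-TZVP gives this step a barrier of 82.5 kcal/mol.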